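What changes when this nitrone meets this alkene, and how high is the barrier?

Start with the drawing and the groups at its reacting atoms: `CC[N+:9](=[CH2:1])[O-:2].N#CC[CH:3]=[CH2:5]>>CC[N:9]1[CH2:1][CH2:5][C@H:3](CC#N)[O:2]1`. The step drawn here, read from left to right, is a 1,3-dipolar cycloaddition of a nitrone to an alkene.

Take the nitrone. Its centre is N9, which carries the formal positive charge and an ethyl group. N9 is joined by a double bond to C1, a methylene end with two hydrogens and no substituent, and by a single bond to O2, which carries the formal negative charge and has no further neighbour. The atoms C1, N9 and O2 therefore make a chain, with a reacting atom at each end and the ethyl group on the middle atom.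

The alkene has its double bond between C5 and C3. C5 is a terminal methylene end with two hydrogens. C3 bears one hydrogen and a cyanomethyl group, a methylene carbon that carries the cyano group. That cyano group stands one carbon away from C3 and stays unchanged in the step as drawn.

Now match the ends. The methylene end C1 of the nitrone meets the methylene end C5 of the alkene, and C1-C5 forms. O2 meets the substituted carbon C3, and O2-C3 forms. C1-N9 drops to a single bond, and C5-C3 drops to a single bond.

The product holds a new ring of five atoms: N9, C1, C5, C3 and O2. Its formal charges are gone, N9 keeps the ethyl group, and C3 is a stereocentre bearing O2, one hydrogen and the cyanomethyl group.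

Geometries from B3LYP-D3(BJ)/def2-SVP; on them electronic energies in the gas phase, barriers from the separated molecules. 4.0 kcal/mol at B3LYP-D3(BJ)/def2-SVP, 8.7 kcal/mol at B3LYP-D3(BJ)/def2-TZVP: this step's barrier moves by +4.7 kcal/mol between the two. For that change the class's median is +5.5 kcal/mol over 299 steps computed alike; eight of ten lie between +4.3 kcal/mol and +6.6 kcal/mol; this step lies inside that span. What to allow for on a next step of this class computed alike: 1.2 kcal/mol around the barrier at B3LYP-D3(BJ)/def2-SVP with the class's median added, as in eight of ten or more of these steps. For this step too the sum came within the allowance: 9.5 kcal/mol, 0.8 kcal/mol from its barrier at B3LYP-D3(BJ)/def2-TZVP.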